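The trimethylsilyl member: `C[Si](C)(C)[C:4](=[O:2])[CH:1]=[C:3]=[O:10].C[CH:5]=[O:8]>>C[Si](C)(C)[C:4]1=[CH:1][C:3](=[O:10])[O:8][C@H:5](C)[O:2]1`. The 4-bromophenyl member: `Brc1ccc([C:4]([CH:1]=[C:3]=[O:10])=[O:2])cc1.C[CH:5]=[O:8]>>C[C@@H:5]1[O:2][C:4](c2ccc(Br)cc2)=[CH:1][C:3](=[O:10])[O:8]1`. The two reactions shown share their class: either one, taken from left to right as drawn, is a [4+2] cycloaddition of an alpha-oxoketene with a carbonyl compound to a 1,3-dioxin-4-one.

The single change between the two structures is the group on C4: a trimethylsilyl group in the trimethylsilyl member, a 4-bromophenyl group in the 4-bromophenyl member. The left-hand side of each reaction holds two molecules. One is the alpha-oxoketene, a chain of O2, C4, C1, C3 and O10 in which O2 is double-bonded to C4, C4 is single-bonded to C1, and C1 and O10 are each double-bonded to C3. The other is the carbonyl compound, with C5 double-bonded to O8. The right-hand side of each reaction holds one molecule, which contains a six-membered ring. Its ring atoms, in sequence, are O2, C4, C1, C3, O8 and C5. The right-hand side has two bonds that the left-hand side lacks: O2-C5 and C3-O8. No bond between two atoms is gone outright. C4-C1 rises to a double bond, whereas O2-C4, C1-C3 and C5-O8 each drop to a single bond. The changed group is attached to C4 on both sides, through a silicon atom in the trimethylsilyl member and through a ring carbon in the 4-bromophenyl member, whose bromine stands on the ring carbon opposite. It sits on an atom whose own bonds change, C4 being an end of C4-C1 and of O2-C4, and next to O2, an end of the new bond O2-C5.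

Either member's reaction energy is a difference between the separate, relaxed molecules of the two sides: right-hand side less left-hand side; gas phase and electronic energy are common to the four reaction energies; lower means further towards the negative; at 1.0 kcal/mol or less apart, two reaction energies are too close to call; structures are not part of the comparison: reactants and products are those optimised at B3LYP-D3(BJ)/def2-SVP for both levels. At B3LYP-D3(BJ)/def2-SVP the reaction energy of the trimethylsilyl member is -37.6 kcal/mol and that of the 4-bromophenyl member -34.4 kcal/mol: a difference of 3.2 kcal/mol, and the trimethylsilyl member lies lower. The trimethylsilyl member has a reaction energy of -30.6 kcal/mol at B3LYP-D3(BJ)/def2-TZVP, the 4-bromophenyl member one of -27.5 kcal/mol: a difference of 3.1 kcal/mol, and the trimethylsilyl member lies lower. The difference, the 4-bromophenyl member's reaction energy less the trimethylsilyl member's, is what a formal exchange would cost or give: the 4-bromophenyl member's reaction forwards together with the trimethylsilyl member's backwards. The shifts from B3LYP-D3(BJ)/def2-SVP to B3LYP-D3(BJ)/def2-TZVP are +7.0 kcal/mol (the trimethylsilyl member) and +6.9 kcal/mol (the 4-bromophenyl member); the difference between the two changes by 0.1 kcal/mol, from +3.2 kcal/mol to +3.1 kcal/mol. Within the class (824 counted pairs from 468 reactions), a reaction energy shifts by 7.5 kcal/mol in the median, a difference by 0.5 kcal/mol (sizes only); eight in ten differences change by 1.0 kcal/mol at most; 551 pairs can be ranked at B3LYP-D3(BJ)/def2-SVP, and at B3LYP-D3(BJ)/def2-TZVP the ranking is unchanged in 502, reversed in none and lost, as too close, in 49; this pair was itself counted. Given a further pair from this class, take the difference at B3LYP-D3(BJ)/def2-TZVP to be its value at B3LYP-D3(BJ)/def2-SVP: within 1.0 kcal/mol of that value eight times out of ten; in 502 of the 551 ranked pairs the lower member stays the same; single reaction energies are shifted at least twice as much, 7.5 kcal/mol against 0.5 kcal/mol in the median; the counts compare one setting with the other and give no verdict on either level. This pair: a change of 0.1 kcal/mol in the difference, within the 1.0 kcal/mol that covers eight pairs in ten; the trimethylsilyl member stays the lower member, at B3LYP-D3(BJ)/def2-SVP and at B3LYP-D3(BJ)/def2-TZVP.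

How often such an estimate holds was counted on some computed cases of the class; for further cases it may hold less often.

B3LYP-D3(BJ)/def2-TZVP puts the reaction energies too high: on the same geometries ωB97M-V/def2-TZVP gives -37.1 kcal/mol for the trimethylsilyl member and -32.8 kcal/mol for the 4-bromophenyl member.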